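`C1(N(c2c(C1(C)C)cnc(n2)Nc1ccc(C[NH:7][C@@H:1]2[CH2:5][O:4][CH2:6][CH2:3][CH2:2]2)cc1)[C@@H](C)CC)=O`

The part that moves is the saturated six-membered ring at the end of this molecule, which holds one oxygen, O4: `C1(N(c2c(C1(C)C)cnc(n2)Nc1ccc(C[NH:7][C@@H:1]2[CH2:5][O:4][CH2:6][CH2:3][CH2:2]2)cc1)[C@@H](C)CC)=O`. Its atoms run C1-C5-O4-C6-C3-C2 and back to C1. The one ring substituent is the secondary amine N7 on C1, and from N7 a benzylic methylene leads to a para-disubstituted benzene ring, whose amino link joins a fused bicyclic lactam. No bond forms or breaks: this is a tetrahydropyran ring passing out of its chair. The chair is the one in which N7 on C1 is equatorial. The ring starts as a chair and ends as a twist-boat. Behind energies and coordinates stands OrbMol v2, a neural network potential.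

The forecaster, shown only the drawing and the motion, took the ordinary chair-to-twist-boat change of a cyclohexane-like ring as a baseline and adjusted it for the oxygen. O4 brought shorter carbon-oxygen bonds and removed the hydrogens at that position, which the forecaster judged would relieve some eclipsing in the transition region, while the shorter bonds also puckered the ring more, and the two effects were taken to nearly cancel. The amine N7 on C1 was treated as small and flexible, with its benzylic arm pointing away from the ring, and the aromatic and bicyclic lactam portion was cast as a spectator. In the twist-boat the substituent was placed in a pseudo-equatorial or isoclinal position, with a little added gauche strain against C5 and C2. Against that the forecaster set a weak attraction as the hydrogen on N7 leaned toward O4 across C5, geometrically poor but real, and roughly offsetting the strain. The charge arrangement around C5 was seen as changing only modestly. The forecaster therefore committed to a nearly unperturbed profile, with barrier and endpoint both sitting by the carbocyclic values.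

The measure is gas-phase electronic energy, from the starting minimum, except where stated. The computation yields a 10.5 kcal/mol barrier in electronic energy. A single starting conformer underlies the barrier. The guess of 10.4 kcal/mol for the barrier in electronic energy came out 0.1 kcal/mol too low. The thermal treatment gives 9.9 kcal/mol as the free energy of activation at 298 K (Grimme's treatment of low modes). The end lies 5.7 kcal/mol above the start in electronic energy. On end minus start in electronic energy the forecaster gave 5.6 kcal/mol, which is 0.1 kcal/mol too low. The free energy of the step at 298 K comes to 5.3 kcal/mol. The twist-boat sits behind a barrier of 4.8 kcal/mol in electronic energy for the way back. The potential was built to copy ωB97M-V with def2-TZVPD. The ring's puckering amplitude goes from 0.57 Å in the chair to 0.59 Å in the transition state and to 0.78 Å in the twist-boat. The step ends before the inverted chair, which was not calculated.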